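I start with the drawing. `C=C/[CH:1]=[N+:6](\C)[CH2-:3].C[Se][CH:8]=[CH2:5]>>C=C[C@H:1]1[N:6](C)[CH2:3][C@@H:8]([Se]C)[CH2:5]1`

C1 carries a vinyl group and has a double bond to N6. N6 bears a methyl group and a formal plus charge. C3 is a bare methylene end with the formal minus charge. That is one partner, `C=C/[CH:1]=[N+:6](/[CH2-:3])C`. The other partner is `[CH2:5]=[CH:8][Se]C`. C5 is the bare methylene end of its alkene. C8 carries the methylseleno group directly. Two bonds form: C1-C5 and C3-C8. The ring that closes has five members: C1, N6, C3, C8 and C5.

Now the one change. I replace the methylseleno group by a methoxy group, and that gives `[CH2:5]=[CH:8]OC`. The varied group stands on C8, an atom that takes on a new bond. Everything else stays as drawn.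

What should this swap do to the barrier? The forecaster reasoned that the reaction would depend on how the other partner feeds electrons into the vacant orbital of the alkene. It thought that oxygen would overlap well with the alkene and push that orbital up. It reasoned that selenium would overlap poorly and leave that orbital lower than in the methoxy partner. It also expected the antibonding orbital of the carbon-selenium bond and the polarizable selenium to add stabilization. The forecaster concluded that the methylseleno member would have the lower barrier, and it expected a gap of a definite size.

Energies now: unless the sentence names something else, read every energy as electronic energy at ωB97M-V/def2-TZVP on geometries from B3LYP-D3(BJ)/def2-SVP in the gas phase and every barrier as measured from the separated molecules. The blind forecast that the methylseleno member would have the lower barrier holds: the barrier in electronic energy above the separated molecules at ωB97M-V/def2-TZVP//B3LYP-D3(BJ)/def2-SVP in the gas phase for the methylseleno member, -2.3 kcal/mol, is lower than that for the methoxy member, 3.9 kcal/mol. On the size of the gap, the blind forecast of 2.0 kcal/mol for the gap by which the methylseleno member would lie below the other, both barriers taken in electronic energy above the separated molecules at ωB97M-V/def2-TZVP//B3LYP-D3(BJ)/def2-SVP in the gas phase, came out 4.2 kcal/mol too small.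

In the calculation, with methylseleno on C8 in place of methoxy, the barrier in electronic energy above the separated molecules at ωB97M-V/def2-TZVP//B3LYP-D3(BJ)/def2-SVP in the gas phase of the methylseleno member lies 6.2 kcal/mol below that of the methoxy member.

Now the two transition states. I take one bond at a time. The group stands on C8. The bond to ask about next is C3-C8. C3-C8 at the transition state of the methoxy member, 2.33 Å, is shorter than that bond at the transition state of the methylseleno member, 2.42 Å.

I go to the other end of the alkene. The bond there is C1-C5. C1-C5 at the transition state of the methoxy member, 2.43 Å, and that bond at the transition state of the methylseleno member, 2.42 Å, are about the same.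

Inside the methoxy member, I compare its two bonds: C3-C8 at the transition state of the methoxy member, 2.33 Å, is shorter than C1-C5, 2.43 Å. Inside the methylseleno member I do the same: C1-C5 at the transition state of the methylseleno member, 2.42 Å, and C3-C8, 2.42 Å, are about the same.

How far have the bonds come? Bond orders are Wiberg bond orders in the IAO basis, at B3LYP-D3(BJ)/def2-SVP. At the transition state of the methylseleno member, C3-C8 and C1-C5 are about equally far along. I put the two members side by side: the mean share of their change in bond order that the two forming bonds have made at the transition state of the methylseleno member, 22%, is smaller than that at the transition state of the methoxy member, 28%. The transition state is early in both members. On evenness, the calculation shows a synchronicity of 0.96 at the transition state of the methylseleno member beside a synchronicity of 0.91 at the transition state of the methoxy member.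

Where does the step end? The reaction energy in electronic energy between the separate, relaxed molecules of the two sides at ωB97M-V/def2-TZVP//B3LYP-D3(BJ)/def2-SVP in the gas phase for the methoxy member, -65.8 kcal/mol, is higher than that for the methylseleno member, -69.5 kcal/mol.

Which distance at the transition state goes with the barrier here?

In this pair the lower barrier in electronic energy above the separated molecules at ωB97M-V/def2-TZVP//B3LYP-D3(BJ)/def2-SVP in the gas phase goes with the longer C3-C8 distance at the transition state.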